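`[H]/N=[C:1](/[NH:3][N:7]=O)[CH3:8]`

Let us take this case bond by bond. One bond has to be made, C8-N7, and two have to be broken, C8-C1 and N3-N7. Here is the whole reaction with its labels: `[H]/N=[C:1](/[NH:3][N:7]=O)[CH3:8]>>O=[N:7][CH3:8].N=[C:1]=[NH:3]`.

Look at the reactant, `[H]/N=[C:1](/[NH:3][N:7]=O)[CH3:8]`. C1 carries three things: an imine nitrogen, the methyl carbon C8, and the nitrogen N3. N3 in turn holds the nitroso nitrogen N7, which is doubly bonded to oxygen. Now look at what comes out. The methyl group ends up on N7 in `O=[N:7][CH3:8]`, and C1 keeps its two nitrogens in `N=[C:1]=[NH:3]`. In the drawn structures N3-C1 rises to a double bond.

Which atoms take part? C8, C1, N3 and N7. Trace them round: C8 is bonded to C1, C1 to N3, N3 to N7, and the new bond joins N7 to C8. The reacting atoms form a ring of four atoms at the transition state.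

That leaves you with questions the drawing does not answer. How high is the barrier? Where on the path does the transition state lie? And does the path run in a single stage or in several?

You need two conventions to read what comes next. For the energies, barriers are counted from the minimum at the reactant end of the path; unless something else is named they are given in electronic energy, in the gas phase, at B3LYP-D3(BJ)/def2-SVP. For the bonds, by bond order is meant the Wiberg bond order in the IAO basis.

Now walk the path from the reactant end. At the opening point, keep your eye on the distance between the methyl carbon and the nitroso nitrogen, and on the two bonds that have to go. In the calculation, at 26% of the stretch of the path in which the bonds change the electronic energy at B3LYP-D3(BJ)/def2-SVP in the gas phase is 36.7 kcal/mol above the minimum at the reactant end of the path, with C8-N7 at 2.48 Å (bond order 0.02), C8-C1 at 1.55 Å (0.98), N3-N7 at 1.62 Å (0.85).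

Where is the top of the hill? The computed path says that the transition state lies at 60% of the stretch of the path in which the bonds change. And what kind of transition state is that? Judged by how far the bond changes have come, the transition state is central.

How do the two breaking bonds stand relative to each other there? The bond orders show that at the transition state, C8-C1 and N3-N7 are about equally far along. And the departing methyl bond against the arriving one? Here at the transition state, C8-C1 is further along than C8-N7.

How many stages are there? The path has a single stage.

Now the height itself. The saddle point stands for a 79.0 kcal/mol barrier in electronic energy above the minimum at the reactant end of the path at B3LYP-D3(BJ)/def2-SVP in the gas phase. On the same geometries, the second method gives an 84.7 kcal/mol barrier in electronic energy above the minimum at the reactant end of the path at ωB97M-V/def2-TZVP//B3LYP-D3(BJ)/def2-SVP in the gas phase.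

Move on past the top. What to look at now is the methyl carbon again: how it stands to C1, which it is leaving, and to N7, which it is joining, and how N3 and N7 stand to one another. On the product side of the saddle point, at 74% of the stretch of the path in which the bonds change the electronic energy at B3LYP-D3(BJ)/def2-SVP in the gas phase is 69.5 kcal/mol above the minimum at the reactant end of the path, with C8-N7 at 2.03 Å (bond order 0.66), C8-C1 at 2.39 Å (0.10), N3-N7 at 2.00 Å (0.27).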